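For the step `Clc1ccc([C:9]2=[C:10](Cl)[C:2](=[O:7])[C:8](=[O:5])[O:4]2)cc1>>[O+:5]#[C-:8].Clc1ccc([C:9](=[O:4])[C:10](Cl)=[C:2]=[O:7])cc1`, which bonds change, how high is the barrier, and what does the transition state look like?

The forecaster could see the structures, the bonds that change, the level and the medium; it could see no number of the calculation. The step drawn here, read from left to right, is a loss of carbon monoxide from a furan-2,3-dione to an alpha-oxoketene.

The reactant `[O:5]=[C:8]1[O:4][C:9](c2ccc(Cl)cc2)=[C:10](Cl)[C:2]1=[O:7]` has a five-membered ring of O4, C8, C2, C10 and C9. C8 carries O5 and C2 carries O7, each as a carbonyl group; C10 carries a chlorine and C9 carries the para-chloroaryl group. Two bonds break, O4-C8 and C8-C2, and C8 leaves with O5 as `[C-]#[O+]`. The open chain `[O:7]=[C:2]=[C:10](Cl)[C:9](=[O:4])c1ccc(Cl)cc1` is what stays. Along the way O4-C9 rises to a double bond, C2-C10 rises to a double bond, C8-O5 rises to a triple bond and C10-C9 drops to a single bond.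

From the structures one would expect the two cuts to run out of step. The forecaster reasoned that C8-C2 should stretch first. It argued that the electrons left on C2 would spread through C10 and the aryl ring. It argued that the lone pairs of O4 should stabilise the electron deficiency developing at C8. The forecaster expected O4-C8 to lengthen only modestly at the transition state and to snap as the carbonyl on C9 formed. The forecaster thought that the chlorines and the para-chloroaryl group would ease the barrier by holding the negative charge around C2 and C10. The weakened bond between the adjacent carbonyl groups should keep the cost down as well. The forecaster concluded that the transition state would be central, with one bond advanced and the other only beginning.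

Now the calculation, beginning with the bond between the two carbonyl carbons. The ring starts with C8-C2 measuring 1.55 Å at the reactant end of the path and goes on to C8-C2 measuring 2.15 Å at the transition state. The forecast of 2.05 Å for C8-C2 is 0.10 Å shorter than the calculated value and counts as a hit.

The ring oxygen's bond comes next. The calculation has O4-C8 measuring 1.38 Å at the reactant end of the path and O4-C8 measuring 2.16 Å at the transition state. The forecast of 1.55 Å for O4-C8 is 0.61 Å shorter than the calculated value.

What kind of point is this? The path runs in one stage, and the saddle point carries a single imaginary frequency of 188i cm-1. Of the stretching of the two breaking bonds in the imaginary mode, C8-C2 makes up 66%.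

How high does the path climb? For the energies, what follows is electronic energy at ωB97M-V/def2-TZVP on geometries from B3LYP-D3(BJ)/def2-SVP in the gas phase wherever nothing else is named, with each barrier counted from the minimum at the reactant end of the path. The climb comes out as a barrier in electronic energy above the minimum at the reactant end of the path at ωB97M-V/def2-TZVP//B3LYP-D3(BJ)/def2-SVP in the gas phase that comes to 32.9 kcal/mol. The blind forecast of 32.0 kcal/mol for the barrier in electronic energy above the minimum at the reactant end of the path at ωB97M-V/def2-TZVP//B3LYP-D3(BJ)/def2-SVP in the gas phase lies 0.9 kcal/mol under the calculated value and counts as a hit. The step as a whole comes with a reaction energy of 18.3 kcal/mol in electronic energy between the minima at the two ends of the path at ωB97M-V/def2-TZVP//B3LYP-D3(BJ)/def2-SVP in the gas phase.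

The remaining question is the look of the transition state. The charges are IAO charges and the bond orders are of Wiberg's kind, in the IAO basis, at B3LYP-D3(BJ)/def2-SVP. The bond order of C8-C2 at the transition state, 0.30, is larger than that of O4-C8, 0.19. The bonds that stay in the chain show a bond order of 1.61 for O4-C9 at the transition state, a bond order of 1.14 for C10-C9 and a bond order of 1.44 for C2-C10. The carbonyl ends have a bond order of 2.43 for C8-O5 and a bond order of 1.99 for C2-O7. O4-C8 has made 82% of its change in bond order, and C8-C2 has made 66% of its change in bond order. The two breaking bonds have made 74% of their change in bond order on average, with a synchronicity of 0.89 at the transition state. At the transition state, O4-C8 is further along than C8-C2. Along the path O4-C8 changes before C8-C2. The forecast that C8-C2 would stretch first does not hold. The blind forecast that the transition state would be central does not hold: the saddle point is late.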